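`C[C:2](=[CH2:5])[CH-:1][N+:7]#[C:6]c1ccco1`

The bonds to be made and broken run between the labelled atoms C6, C5, C2 and C1 of this reaction: `C[C:2](=[CH2:5])[CH-:1][N+:7]#[C:6]c1ccco1>>C[C:2]1=[CH:1][N:7]=[C:6](c2ccco2)[CH2:5]1`. The step drawn here, read from left to right, is a 1,5-electrocyclisation of a C-vinyl nitrile ylide. The reactant is an open chain with formal charges on two neighbouring atoms: C1, a carbon with one hydrogen, carries the negative charge, and N7 carries the positive charge. N7 is triply bonded to C6, and C6 bears a furan ring through the ring carbon next to the furan oxygen. On the other side of C1 stands C2, which bears a methyl group and is double-bonded to C5, a methylene end with two hydrogens. The product is neutral: a five-membered ring of C2, C1, N7, C6 and C5, with N7 as the one atom in it other than carbon. The new bond, C6-C5, closes that ring. No pair of bonded atoms comes apart. C2-C5 drops to a single bond, and C1-C2 rises to a double bond. The triple bond at N7 is a double bond in the product, and C6 has the furan ring, N7 and C5 as its three neighbours. By reaction energy is meant the difference between the reactant and the product, each at its lowest located minimum; electronic energies in the gas phase are used throughout; the geometries come from B3LYP-D3(BJ)/def2-SVP and stay the same at both levels. From B3LYP-D3(BJ)/def2-SVP to B3LYP-D3(BJ)/def2-TZVP this step's reaction energy goes from -42.4 kcal/mol to -40.6 kcal/mol, a shift of +1.8 kcal/mol. Within the class, over 99 counted steps, shifts run from +0.6 kcal/mol to +1.9 kcal/mol in eight cases of ten, with a median of +1.2 kcal/mol; among those counted, this step lies inside that span. For a further step of this class, add 1.2 kcal/mol to its reaction energy at B3LYP-D3(BJ)/def2-SVP to estimate the one at B3LYP-D3(BJ)/def2-TZVP, allowing 0.7 kcal/mol, that span's farthest reach from its median; that margin is on the change of level alone. This step by the rule: -42.4 kcal/mol plus 1.2 kcal/mol comes to -41.2 kcal/mol; the calculation at B3LYP-D3(BJ)/def2-TZVP has -40.6 kcal/mol; the difference, 0.6 kcal/mol, is inside the margin. This step's reaction energy is better taken from ωB97M-V/def2-TZVP, which on the same geometries gives -49.5 kcal/mol.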